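`[Cu:2]<-1(<-[CH:3](=[CH2:5]1)C[C@]1(CC=C)c2c(C(=O)N(C1=O)c1ccc(C#N)cc1)cccc2)(<-[P:1](C(C)C)(C(C)C)C(C)C)[B:4]1OC(C)(C)C(C)(C)O1`

The organic partner is a terminal alkene, C3-C5, held side-on on Cu2. Its inner carbon C3 carries a chain ending in a benzo-fused cyclic imide, and C5 is the unsubstituted end. That imide has a para-cyanophenyl group on nitrogen and, on its quaternary ring carbon, an allyl group that stays free of the metal. Here is the step: `[Cu:2]<-1(<-[CH:3](=[CH2:5]1)C[C@]1(CC=C)c2c(C(=O)N(C1=O)c1ccc(C#N)cc1)cccc2)(<-[P:1](C(C)C)(C(C)C)C(C)C)[B:4]1OC(C)(C)C(C)(C)O1>>[Cu:2](<-[P:1](C(C)C)(C(C)C)C(C)C)[C@H:3](C[C@]1(CC=C)c2ccccc2C(N(C1=O)c1ccc(C#N)cc1)=O)[CH2:5][B:4]1OC(C)(C)C(O1)(C)C`. Reading the metal first, Cu2 carries a pinacol boryl group through B4 along with the alkene. In the starting complex Cu2 bears triisopropylphosphine. Those are all the groups on copper.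

What happens here is the shift of a boryl group from copper to the end carbon of a bound alkene. By the drawing, C5-B4 forms, and Cu2-B4 and Cu2-C5 break. The direction of addition was fixed by the drawing and not found by the calculation, and the direction with Cu2 on C5 is not told here. No other reactive group of the molecule was tried. A neural network potential named OrbMol v2 supplied energies and structures; OrbMol v2 was fitted to ωB97M-V/def2-TZVPD, and a small network taught at that level on like steps corrected both geometries and energies. All three points were computed with paired spins, as a singlet.

The forecaster was given the structures, the type of step, the method and a remark on the start, and no number. The forecaster reasoned that the boryl group, a strong donor with an empty p orbital, was primed to migrate, its empty orbital taking density from the alkene at C5 while copper kept C3. It pictured a cyclic saddle point in which B4 slid from copper onto C5 as the copper bond to C3 tightened. It judged that the unactivated alkene gained nothing from conjugation, that a secondary alkyl on copper cost a little, and that the phosphine, a good donor but weaker than a carbene, imposed only a mild steric penalty because the chain could turn aside. It also reasoned that the boryl group and the phosphine opened their angle as the step ran, relieving some strain, and it settled on a modest barrier. The forecaster expected a strongly downhill step, trading a copper-boron bond and a carbon-carbon pi bond for a strong carbon-boron sigma bond and a copper-carbon sigma bond, and ending in a nearly linear copper alkyl. It placed the saddle point fairly early, with clear boron transfer and a modest stretch of the copper-boron bond.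

Now for the calculated numbers. How tall is the barrier? The zero is the starting form, with gas-phase electronic energy. The computation finds a 12.8 kcal/mol barrier. One initial conformer stands behind the barrier. The guess for the barrier, 11.5 kcal/mol, lay 1.3 kcal/mol too low. How far downhill does the step run? The step ends 18.3 kcal/mol below its start. For the end minus the start the forecast was -22.0 kcal/mol, 3.7 kcal/mol too low. Read from the other end, the profile carries a barrier of 31.1 kcal/mol for the way back.

On to the geometry. What does the copper-boron contact do? Cu2-B4 is 2.04 Å in the starting form and 2.08 Å at the top of the barrier. The guess for Cu2-B4 at the saddle, 2.17 Å, lay 0.09 Å too long. What about the copper contact at the alkene end? Cu2-C5 reads 2.00 Å at the top of the barrier, against 2.07 Å in the starting form and 2.95 Å in the final form. And the alkene itself? At the top of the barrier C3-C5 reads 1.49 Å; it is 1.38 Å in the starting form and 1.54 Å in the final form. What does copper do at the inner carbon? Cu2-C3 comes to 2.00 Å at the top of the barrier, against 2.12 Å in the starting form and 1.96 Å in the final form. What does the phosphine contact do along the way? In the starting form Cu2-P1 is 2.25 Å, at the top of the barrier 2.16 Å, in the final form 2.21 Å. Last comes the new bond. No length is given for C5-B4 in the transition structure, where the method is less certain. C5-B4 is 1.56 Å in the final form.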